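`C[C:6]1=[C:4](F)[CH2:3][C:8](=O)[O:2][CH2:7]1>>C[C:6]([C:4](F)=[CH2:3])=[CH2:7].O=[C:8]=[O:2]`

`COc1ccc([C:4]2=[C:6](C)[CH2:7][O:2][C:8](=O)[CH2:3]2)cc1>>COc1ccc([C:4]([C:6](C)=[CH2:7])=[CH2:3])cc1.O=[C:8]=[O:2]`

Read from left to right, both reactions drawn here are of one class: each is a retro-hetero-Diels-Alder loss of carbon dioxide from a 3,6-dihydro-2-pyranone to a diene.

Same in both: the reactant is a six-membered ring with one oxygen in it and one carbon-carbon double bond. Going round from that oxygen: O2, the carbonyl carbon C8 with its exocyclic oxygen, the methylene C3, the alkene carbon C4, the alkene carbon C6, the methylene C7, and back to O2. C6 carries a methyl group in both members. Two ring bonds break, C3-C8 and C7-O2, and no bond forms between atoms that were apart. In the drawing the remaining changes are bookkeeping: C3-C4 rises to a double bond, C6-C7 rises to a double bond, C4-C6 drops to a single bond, and O2-C8 rises to a double bond.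

The one change is the group on C4. The fluoro member has a fluorine atom there; the 4-methoxyphenyl member has a benzene ring joined to C4 through one ring carbon, with a methoxy group on the carbon opposite. Either way the group sits on an alkene carbon of the reacting ring. C4 is at neither end of a breaking bond, and it is bonded directly to C3, one end of the breaking bond C3-C8.

Each reaction gives carbon dioxide, built from C8, O2 and the carbonyl oxygen, plus an open-chain diene: the chain C3, C4, C6, C7, with double bonds at C3-C4 and C6-C7, the methyl group on C6 and the member's own group on C4.

The two barriers have the same kind of zero: the reactant at its lowest located minimum; electronic energy and the gas phase apply to every barrier here; one set of geometries, from B3LYP-D3(BJ)/def2-SVP, serves both levels; two barriers that lie 1.0 kcal/mol or less apart count as too close to call.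

The fluoro member's barrier stands at 38.5 kcal/mol and the 4-methoxyphenyl member's at 36.5 kcal/mol at B3LYP-D3(BJ)/def2-SVP; the 4-methoxyphenyl member's is the lower by 2.0 kcal/mol.

At B3LYP-D3(BJ)/def2-TZVP, the fluoro member has a barrier of 35.8 kcal/mol and the 4-methoxyphenyl member one of 33.5 kcal/mol: the 4-methoxyphenyl member has the lower barrier, by 2.3 kcal/mol.

Set against B3LYP-D3(BJ)/def2-SVP, B3LYP-D3(BJ)/def2-TZVP moves the fluoro member's barrier by -2.7 kcal/mol and the 4-methoxyphenyl member's by -3.0 kcal/mol; the gap between the two, counted as the 4-methoxyphenyl member's barrier less the fluoro member's, changes from -2.0 kcal/mol to -2.3 kcal/mol, by 0.3 kcal/mol.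

Taking the counted pairs of the class together, 387 pairs of 306 reactions, a single barrier moves by a median of 3.0 kcal/mol, the gap of a pair by a median of 0.4 kcal/mol, signs left aside; eight of ten gaps stay within 0.8 kcal/mol; where the gap is called at B3LYP-D3(BJ)/def2-SVP, in 267 pairs, the order holds at B3LYP-D3(BJ)/def2-TZVP in 244, turns in none and is too close to call in 23; this pair is one of those counted.

Where a further pair of the class comes in, the gap at B3LYP-D3(BJ)/def2-TZVP is usually found within 0.8 kcal/mol of the gap at B3LYP-D3(BJ)/def2-SVP; a barrier by itself moves by 3.0 kcal/mol in the median, at least twice as far as a gap (0.4 kcal/mol); these numbers leave aside how near either level comes to the truth.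

Worked on this pair: a move of 0.3 kcal/mol, within the allowance of 0.8 kcal/mol; the order of the two holds, with the 4-methoxyphenyl member the lower at B3LYP-D3(BJ)/def2-SVP as at B3LYP-D3(BJ)/def2-TZVP.

How often such an estimate holds was counted on some computed cases of the class; for further cases it may hold less often.

With the geometries unchanged, a better level, ωB97M-V/def2-TZVP, gives barriers of 43.4 kcal/mol for the fluoro member and 42.8 kcal/mol for the 4-methoxyphenyl member. By those values the two barriers are too close to rank.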